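Let us put on the board what the forecaster could see, and what stayed hidden. Visible were the two drawn structures, `C/[CH:3]=[C:6](/C)C[CH:5](O)[CH:4]=O` and `C[CH:3]([CH:4]=O)[C:6]1(C)C[CH:5]1O`, and the list of bonds that change. Hidden was every number of the calculation.

We read the drawing ourselves. C4 is the formyl carbon and C5 bears the hydroxyl group. C3 and C6 are the two alkene carbons, and a methylene group links C6 to C5. In the step C5-C4 breaks. C4-C3 forms, and C5-C6 forms as well, so a three-membered ring of C5, C6 and the methylene carbon appears in the product. C6-C3 drops to a single bond. No hydrogen moves. At the saddle point the reacting atoms C3, C4, C5 and C6 make a ring of four atoms.

Now the reasoning from the structures alone. The forecaster pictured a shift of the formyl group across the alkene, coupled to ring closure in a neutral closed-shell molecule. It reasoned that such a molecule would have no charge to spread and no easy channel. The forecaster mistakenly judged the formyl carbon a poor migrating group, since it would lack a lone pair or extended conjugation to support a bridged arrangement; in fact formyl generally migrates well, as its own C=O π system can support bridging. The hydroxyl group on C5 was expected to assist only weakly, and the methyl groups were expected to do no more. With several bonding changes pressed into one motion, the forecaster expected a very high barrier. It thought the product should lie above the reactant, and it reasoned that so demanding a reorganisation should put the transition state on the product side. The breaking bond should then be considerably stretched there, and the ring-closing bond should be close to made.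

We turn to the geometry of the saddle point, starting with the ring-closing bond. The optimised structure has a C5-C6 distance of 2.10 Å at the transition state. The forecast of 1.92 Å for C5-C6 is 0.18 Å shorter than the calculated value. The bond that lets the formyl group go starts from a C5-C4 distance of 1.51 Å at the reactant end of the path. At the saddle we find a C5-C4 distance of 1.92 Å at the transition state. For this bond, the forecast of 2.12 Å for C5-C4 is 0.20 Å longer than the calculated value. The third bond, the one that receives the formyl carbon, shows a C4-C3 distance of 1.64 Å.

How far has each bond come? A word on terms: by bond order is meant the Wiberg bond order in the IAO basis, by charge the IAO charge, at B3LYP-D3(BJ)/def2-SVP. In that measure C4-C3 has covered 78% of the way to its product bond order at the transition state, while C5-C4 has covered 39% of the way to its product bond order. For the ring closure, C5-C6 has covered 20% of the way to its product bond order. Over the set, the three forming and breaking bonds have made 45% of their change in bond order on average. As to where the saddle sits on the path, the blind forecast that the transition state would be late does not hold: the saddle point is central.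

That leaves the height. Our convention: energies are given in electronic energy at ωB97M-V/def2-TZVP//B3LYP-D3(BJ)/def2-SVP in the gas phase, unless something else is named, and a barrier is counted from the minimum at the reactant end of the path. The calculation gives a barrier in electronic energy above the minimum at the reactant end of the path at ωB97M-V/def2-TZVP//B3LYP-D3(BJ)/def2-SVP in the gas phase that comes to 61.5 kcal/mol. On the height of the climb, the blind forecast of 54.0 kcal/mol for the barrier in electronic energy above the minimum at the reactant end of the path at ωB97M-V/def2-TZVP//B3LYP-D3(BJ)/def2-SVP in the gas phase lies 7.5 kcal/mol under the calculated value.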